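Start with what sits on the reacting atoms. In the nitrone `COc1ccc(/[CH:8]=[N+:1](/C)[O-:6])cc1` the carbon C8 carries a hydrogen and the para-methoxyphenyl ring, the nitrogen N1 carries a methyl group, and the oxygen O6 carries the formal negative charge and nothing else. In propyne, `C[C:2]#[CH:3]`, C2 bears the methyl group and C3 bears only a hydrogen. The three atoms C8, N1 and O6 add across the triple bond, and a ring of five atoms closes.

The fork lies in how the alkyne is turned. On the substituted carbon at oxygen path, C8-C3 forms and O6-C2 forms, which gives `COc1ccc([C@H:8]2[CH:3]=[C:2](C)[O:6][N:1]2C)cc1`. On the substituted carbon at carbon path, C8-C2 forms and O6-C3 forms, which gives `COc1ccc([C@H]2C(C)=CON2C)cc1`. The remaining atoms are the same on both sides of the fork.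

The forecaster reasoned that the filled orbital of the alkyne should interact mainly with the empty orbital of the nitrone. It reasoned that the alkyne orbital would weigh more on C3 and that the nitrone orbital would weigh more on C8. The forecaster argued that joining C8 to C2 would place the aryl group and the methyl group on neighbouring ring carbons, whereas the oxygen end should tolerate the methyl-bearing carbon easily. The forecaster concluded that the substituted carbon should go to oxygen, and it expected only a small gap, since a methyl group should perturb an alkyne weakly.

Now to the two transition states. A word on the bookkeeping: the charges are IAO charges and the bond orders are of Wiberg's kind, in the IAO basis, at B3LYP-D3(BJ)/def2-SVP. At this level of theory the transition state is early in both paths, and the two paths are about the same in the mean share of their change in bond order that the two forming bonds have made and the charge on C8, all at the transition state. On how evenly the two new bonds develop, the calculation finds that the synchronicity at the substituted carbon at oxygen transition state, 0.92, is smaller than that at the substituted carbon at carbon transition state, 0.99. For the methyl-at-carbon orientation, at the substituted carbon at carbon transition state, O6-C3 and C8-C2 are about equally far along. The charge at the oxygen end can also be set side by side: at this level the charge on O6 at the substituted carbon at oxygen transition state, -0.45 e, is more negative than that at the substituted carbon at carbon transition state, -0.42 e.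

Next come the energies, and the convention is this: barriers are counted from the separated molecules; unless something else is named they are given in electronic energy, in the gas phase, at ωB97M-V/def2-TZVP//B3LYP-D3(BJ)/def2-SVP. The calculation finds that the barrier of the substituted carbon at oxygen path lies 1.9 kcal/mol below that of the substituted carbon at carbon path. At this level, the substituted carbon at oxygen path is favoured over the substituted carbon at carbon path, of the paths computed. On the direction of the choice, the forecast that the substituted carbon at oxygen path would have the lower barrier holds: the barrier on the substituted carbon at oxygen path, 16.4 kcal/mol, is lower than that on the substituted carbon at carbon path, 18.3 kcal/mol. On its size, the forecast of 2.0 kcal/mol for the gap by which the substituted carbon at oxygen path would lie below the other came out 0.1 kcal/mol too large, which counts as a hit.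

The geometry's own level can be asked too, and there the barrier in electronic energy above the separated molecules at B3LYP-D3(BJ)/def2-SVP in the gas phase on the substituted carbon at carbon path, 13.9 kcal/mol, is higher than that on the substituted carbon at oxygen path, 12.4 kcal/mol. For the ring products, this level of theory finds that the reaction energy in electronic energy between the separate, relaxed molecules of the two sides at ωB97M-V/def2-TZVP//B3LYP-D3(BJ)/def2-SVP in the gas phase on the substituted carbon at oxygen path, -46.5 kcal/mol, is lower than that on the substituted carbon at carbon path, -43.9 kcal/mol.

What comes with the lower barrier in this pair?

In this pair the lower barrier at ωB97M-V/def2-TZVP goes with the lower reaction energy between the separate, relaxed molecules of the two sides.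

And the charge on the oxygen?

In this pair the lower barrier goes with the more negative charge on O6 at the transition state.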